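`C[S@:4](=[O:8])[S:9][CH2:6]c1ccccc1>>C[S:4][OH:8].c1ccc([CH:6]=[S:9])cc1`

`C[S@:4](=[O:8])[S:9][CH2:6]c1cc(F)cc(F)c1>>C[S:4][OH:8].Fc1cc(F)cc([CH:6]=[S:9])c1`

The pair shown is made of two reactions of a single class: from left to right as drawn, a syn elimination of a thiosulfinate over five centres, giving a thiocarbonyl compound and a sulfenic acid each time.

The single change between the two structures is the aryl group on C6: a phenyl group in the phenyl member, a 3,5-difluorophenyl group in the 3,5-difluorophenyl member. On the left-hand side of each reaction stands one molecule, the thiosulfinate. In it S4 carries a methyl group and O8 and is bonded to S9, S9 is bonded to C6, and C6 carries H6 beside the aryl group. On the right-hand side stand two molecules. One is the sulfenic acid, the same in both members, with the chain from the methyl group through S4 and O8 to H6. The other is the thiocarbonyl compound, built from C6, S9 and the aryl group. The right-hand side has the new bond H6-O8, which the left-hand side lacks. H6-C6 and S9-S4 are lost. C6-S9 rises to a double bond, and S4-O8 drops to a single bond. The changed group stands on C6 on both sides, directly on an atom whose bonds change. Its two fluorine atoms stand further off, on the two meta positions of the ring, counted from the ring carbon bonded to C6.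

For both members the reaction energy is taken between the separate, relaxed molecules of the two sides, right-hand side less left-hand side; what is compared throughout is the electronic reaction energy in the gas phase; reaction energies are ranked with their signs, the more negative being the lower, and not ranked at 1.0 kcal/mol or less apart; the same structures, those optimised at B3LYP-D3(BJ)/def2-SVP, are used at both levels. Taken at B3LYP/def2-SVP, the reaction energy is 4.3 kcal/mol in the phenyl member's case and 5.9 kcal/mol in the 3,5-difluorophenyl member's, so that the phenyl member lies 1.6 kcal/mol lower. At B3LYP-D3(BJ)/def2-SVP, 12.6 kcal/mol is computed as the reaction energy of the phenyl member, 14.1 kcal/mol as that of the 3,5-difluorophenyl member, so that the phenyl member lies 1.5 kcal/mol lower. The difference, the 3,5-difluorophenyl member's reaction energy less the phenyl member's, is itself a reaction energy: that of a formal exchange, the 3,5-difluorophenyl member's reaction run forwards and the phenyl member's run backwards. Putting B3LYP-D3(BJ)/def2-SVP in place of B3LYP/def2-SVP shifts the phenyl member's reaction energy by +8.3 kcal/mol and the 3,5-difluorophenyl member's by +8.2 kcal/mol; with its sign, the difference is +1.6 kcal/mol before and +1.5 kcal/mol after the change, 0.1 kcal/mol apart. For this class the count runs over 64 pairs, which draw on 51 reactions: the median shift of a reaction energy is 6.9 kcal/mol in size, the median change of a difference 0.6 kcal/mol; eight in ten differences change by 1.0 kcal/mol or less; for the 53 pairs that can be ranked at B3LYP/def2-SVP, the ranking at B3LYP-D3(BJ)/def2-SVP is the same in 49, reversed in none and too close to call in 4; that count includes this pair. If a further pair from the class is to be judged, no correction is applied: the difference at B3LYP/def2-SVP is taken over at B3LYP-D3(BJ)/def2-SVP, and eight times out of ten that misses by 1.0 kcal/mol or less; the ranking is kept in 49 of 53 ranked pairs; for a single reaction energy the median shift is 6.9 kcal/mol, two times the difference's 0.6 kcal/mol or more; the 1.0 kcal/mol reflects how the differences scatter, not how accurate either level is. In this pair the difference changes by 0.1 kcal/mol, within the rule's 1.0 kcal/mol; at B3LYP/def2-SVP as at B3LYP-D3(BJ)/def2-SVP, the lower reaction energy belongs to the phenyl member.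

How often such an estimate holds was counted on some computed cases of the class; for further cases it may hold less often.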